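A forecaster looking at this step had the drawn structures, the list of bonds that change and the question, and that was all: no energy, no length and no charge from the calculation. The drawing is this: `CCC[C:3]#[N+:5][S-:8].CC(=O)[C:2]#[CH:1]>>CCC[c:3]1[n:5][s:8][cH:1][c:2]1C(C)=O`. The step drawn here, read from left to right, is a 1,3-dipolar cycloaddition of a nitrile sulfide to an alkyne. To keep the two molecules apart, partner A is `CCC[C:3]#[N+:5][S-:8]`, which bears C3, N5 and S8, and partner B is `[CH:1]#[C:2]C(C)=O`, which bears C1 and C2.

A fair amount can be read straight off the drawing. Partner A runs from C3 through N5 to S8, with a propyl group on C3, a formal plus charge on N5 and a formal minus charge on S8. Partner B has an acetyl group on C2 and a hydrogen on C1, with a triple bond between those two carbons. Two bonds form, C3-C2 and S8-C1, and no bond breaks. The product as drawn holds a five-membered ring with nitrogen and sulfur side by side.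

The forecaster reasoned that the acetyl group would pull electrons out of the triple bond and make C1 the electrophilic end of partner B. It reasoned that sulfur should be the more nucleophilic and more polarizable end of partner A. The forecaster concluded that S8-C1 should be the shorter of the two forming bonds at the transition state, with C3-C2 staying longer. It also thought that a large atom like sulfur would keep even a developed contact long. The forecaster guessed a length for each bond on that footing. The forecaster expected a strongly downhill step, and it reasoned that such a step should have an early transition state. The forecaster pictured a reactive partner A meeting an activated partner B, and it guessed the barrier from that, counted from a weakly bound complex.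

Now the calculation. The optimised saddle point carries a single imaginary frequency of 324i cm-1, and along the path the bonds change in one stage.

Take the carbon-carbon contact first: the optimised structure has C3-C2 measuring 2.43 Å at the transition state. The forecast of 2.45 Å for C3-C2 is 0.02 Å longer than the calculated value and counts as a hit. On the sulfur side the calculation has S8-C1 measuring 2.55 Å. The forecast of 2.35 Å for S8-C1 is 0.20 Å shorter than the calculated value. The guess that S8-C1 would be the shorter of the two forming bonds does not hold. In the product the two contacts end as C3-C2 measuring 1.45 Å at the product end of the path and S8-C1 measuring 1.71 Å.

How far have the bonds come at the saddle point? By bond order is meant the Wiberg bond order in the IAO basis, by charge the IAO charge, at B3LYP-D3(BJ)/def2-SVP. The new contacts stand at a C3-C2 bond order of 0.18 at the transition state and an S8-C1 bond order of 0.31. Inside the partners the calculation has a C3-N5 bond order of 2.26 and a C2-C1 bond order of 2.53. C3-C2 has made 15% of its change in bond order, and S8-C1 has made 24% of its change in bond order. On average the two forming bonds stand at 19% of their change in bond order, with a synchronicity of 0.78 at the transition state. The blind forecast that the transition state would be early holds: the transition state is early.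

Charge moves between the molecules as well: partner A has given up 0.17 e of charge at the transition state, and partner B has taken up 0.17 e of charge at the transition state.

That leaves the cost of getting there. Energies are given in electronic energy at ωB97M-V/def2-TZVP//B3LYP-D3(BJ)/def2-SVP in the gas phase, unless something else is named, and a barrier is counted from the complex of the two partners. Bending the first molecule into this shape takes an electronic distortion energy of partner A of 11.3 kcal/mol at B3LYP-D3(BJ)/def2-SVP in the gas phase. The second comes in with an electronic distortion energy of partner B of 7.9 kcal/mol at B3LYP-D3(BJ)/def2-SVP in the gas phase. Against these stands an electronic interaction energy of -18.6 kcal/mol between the two distorted partners at the transition state at B3LYP-D3(BJ)/def2-SVP in the gas phase. Between the two ends of the path the calculation has a reaction energy of -80.1 kcal/mol in electronic energy between the minima at the two ends of the path at ωB97M-V/def2-TZVP//B3LYP-D3(BJ)/def2-SVP in the gas phase. The climb itself comes out as a 14.2 kcal/mol barrier in electronic energy above the complex of the two partners at ωB97M-V/def2-TZVP//B3LYP-D3(BJ)/def2-SVP in the gas phase. The blind forecast of 13.0 kcal/mol for the barrier in electronic energy above the complex of the two partners at ωB97M-V/def2-TZVP//B3LYP-D3(BJ)/def2-SVP in the gas phase lies 1.2 kcal/mol under the calculated value and counts as a hit.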